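One bond has to be made and one broken in `C/[C:7]([CH3:3])=[C:2](\c1c(F)c(F)c(F)c(F)c1F)[CH:8]=[O:9]>>C[C:7](=[CH2:3])/[C:2](c1c(F)c(F)c(F)c(F)c1F)=[CH:8]\[OH:9]`: H3-O9 is new on the product side, and H3-C3 is gone from it. As drawn, from left to right, this step is a [1,5] sigmatropic shift of hydrogen from a methyl group, cis to the carbonyl group, to the oxygen of an enone or enal, giving a dienol. The reactant is an enal, and its reacting atoms form an open chain: the methyl carbon C3, the alkene carbons C7 and C2, the aldehyde carbon C8 and the carbonyl oxygen O9. H3 stands on C3 on the reactant side and on O9 on the product side, and the two sides are isomers. C3 carries three hydrogens in the reactant and two in the product, where it is a methylene end. The product is a dienol, with its hydroxyl group at O9. In passing from one drawing to the other, C3-C7 rises to a double bond and C7-C2 drops to a single bond. Further along the chain, C2-C8 rises to a double bond and C8-O9 drops to a single bond. The pentafluorophenyl group sits on C2, and the five ring carbons other than the one bonded to C2 each bear a fluorine atom. C7 carries a second methyl group, drawn cis to the pentafluorophenyl group in the reactant. C8 carries one hydrogen on each side. The product is drawn with O9 cis to C7 across C2-C8. The geometries, the harmonic frequencies and the energies all come from one level, B3LYP-D3(BJ)/def2-SVP in the gas phase; the class is one in which one molecule becomes another; both reaction energies are taken between the reactant and the product, each at its lowest located minimum, the reactant side's energy being taken off the product side's; free energies are for ideal gases at 298.15 K, each species at 1 atm. This step's reaction energy is 9.5 kcal/mol in electronic energy and 10.6 kcal/mol in free energy: a correction of +1.1 kcal/mol. The entropy term alone comes to +0.5 kcal/mol: as many molecules leave as entered, and what changes is mostly vibration; the rest of the correction, +0.6 kcal/mol, is zero-point energy and thermal enthalpy. Leaving the class aside and counting all 14,077 computed steps in which one molecule becomes another, none larger than 26 non-hydrogen atoms, the corrections centre on a median of 0.0 kcal/mol, with four in five between -1.7 kcal/mol and +2.8 kcal/mol; so a step of no known class is estimated by its electronic reaction energy unchanged, with 2.8 kcal/mol as the margin. Counting this class alone, 153 steps give a median correction of +1.3 kcal/mol, four in five between +0.9 kcal/mol and +1.9 kcal/mol; this step lies inside that range. For a further step of the class: add 1.3 kcal/mol to its electronic reaction energy to obtain the one in free energy; margin 0.6 kcal/mol, that range's farthest reach from its median; what the margin covers is the correction's spread, not the error of a reaction energy. This step by the coarser rule: 9.5 kcal/mol unchanged, against 10.6 kcal/mol from the calculation, a gap of 1.1 kcal/mol, inside that rule's margin of 2.8 kcal/mol. The class's rule on this step: 9.5 kcal/mol plus 1.3 kcal/mol gives 10.8 kcal/mol, 0.2 kcal/mol from the computed 10.6 kcal/mol, inside the class's margin of 0.6 kcal/mol; the nearer estimate is the class's.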